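`COC(=O)[C:9]1=[C:7](F)[C@@H:1]2CC[C@H:4]1[C:5]2=[O:2]`

Fluorine on C7 and a methyl ester group on C9 stand next to the bridgehead carbons C1 and C4 in the reaction `COC(=O)[C:9]1=[C:7](F)[C@@H:1]2CC[C@H:4]1[C:5]2=[O:2]>>COC(=O)[C:9]1=[CH:4]CC[CH:1]=[C:7]1F.[C-:5]#[O+:2]`. As drawn, from left to right, this step is a cheletropic loss of carbon monoxide from a cyclic ketone to a diene. The reactant `COC(=O)[C:9]1=[C:7](F)[C@@H:1]2CC[C@H:4]1[C:5]2=[O:2]` is a bicyclic ketone: its six-membered ring has a double bond between C7 and C9, and the carbonyl carbon C5 spans that ring as a one-atom bridge between C1 and C4. In this ketone C1 and C4 are drawn as stereocentres with one hydrogen each. The product side holds two molecules: the diene `COC(=O)[C:9]1=[CH:4]CC[CH:1]=[C:7]1F`, a six-membered ring with two carbon-carbon double bonds, and carbon monoxide `[C-:5]#[O+:2]`, which consists of C5 and O2. C1-C5 and C4-C5 break, and the one-atom bridge is gone. C1-C7 rises to a double bond, C9-C4 rises to a double bond, and C7-C9 drops to a single bond. C1 and C4 are the two end carbons of the diene and neither is a stereocentre there, while C7 and C9 are its two inner carbons, with the fluorine on one and the ester group on the other. C5-O2, a double bond in the ketone, is drawn as a triple bond in carbon monoxide, with a formal negative charge on C5 and a formal positive charge on O2. Each reaction energy is the difference between the separate, relaxed molecules of the two sides: what the product side has, less what the reactant side has; throughout this class one molecule becomes two; everything here is at B3LYP-D3(BJ)/def2-SVP in the gas phase, the geometries and harmonic frequencies too. A correction of -4.1 kcal/mol leads from this step's reaction energy of 11.4 kcal/mol in electronic energy to 7.3 kcal/mol with zero-point energy. Every vibration keeps some energy even at absolute zero, its zero-point energy; one molecule ends as two, so some vibrations have turned into free motion, and the product side holds less zero-point energy. For the 8,144 computed steps of whatever class in which one molecule becomes two, the largest with 24 non-hydrogen atoms, the correction has a median of -3.8 kcal/mol, and four in five lie between -5.0 kcal/mol and -2.4 kcal/mol; where no class is known, take 3.8 kcal/mol off the electronic reaction energy and keep a margin of 1.4 kcal/mol. The 454 steps counted for this class have their median correction at -4.1 kcal/mol, and four in five of the corrections lie between -4.3 kcal/mol and -3.8 kcal/mol; this step lies inside that range. For a further step of the class: take 4.1 kcal/mol off its electronic reaction energy to obtain the one with zero-point energy; margin 0.3 kcal/mol, as far as that range reaches from the median; such a margin covers the correction alone and says nothing of how accurate either reaction energy is. On this step, by the count of molecules alone, 11.4 kcal/mol less 3.8 kcal/mol gives 7.6 kcal/mol, 0.3 kcal/mol from the computed 7.3 kcal/mol: inside the count's margin of 1.4 kcal/mol. The class's rule on this step: 11.4 kcal/mol less 4.1 kcal/mol gives 7.3 kcal/mol, which is the computed value to the tenth; of the two the class's rule lands nearer.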